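Two bonds have to break in `C[n:2]1[n:9][n:6][c:7](-c2ccccc2C(F)(F)F)[n:3]1>>C[N-:2][N+:3]#[C:7]c1ccccc1C(F)(F)F.[N:9]#[N:6]`: C7-N6 and N2-N9. The step drawn here, read from left to right, is a loss of dinitrogen from a 2,5-disubstituted tetrazole to a nitrile imine.

The reactant is a ring of five atoms, N2, N9, N6, C7 and N3: four nitrogens and one carbon. N2 carries the methyl group. C7 carries a benzene ring with a trifluoromethyl group next to the point of attachment. Neither substituent loses or gains a bond in the drawing. In the ring, N9 is bonded to N2 and to N6, and N6 is bonded to C7.

Cutting C7-N6 and N2-N9 lifts N9 and N6 out of the ring as a pair, bonded to each other, and the drawing puts a triple bond between them in the dinitrogen. What stays behind is an open chain in which N3 joins N2 to C7. N2 is drawn with a negative formal charge, N3 with a positive one, and N3 and C7 are linked by a triple bond. Every bond in the products links atoms that are already bonded in the reactant.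

To read the path, note that what follows is electronic energy at B3LYP-D3(BJ)/def2-SVP in the gas phase wherever nothing else is named, with each barrier counted from the minimum at the reactant end of the path. As for the bonds, the bond orders are of Wiberg's kind, in the IAO basis and the charges are IAO charges.

How long are C7-N6 and N2-N9 on the way up the path? At 50% of the stretch of the path in which the bonds change the electronic energy at B3LYP-D3(BJ)/def2-SVP in the gas phase is 41.1 kcal/mol above the minimum at the reactant end of the path, with C7-N6 at 1.72 Å (bond order 0.64), N2-N9 at 2.11 Å (0.39).

Where does the transition state lie? The transition state comes at 55% of the stretch of the path in which the bonds change.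

How far has the change in the two breaking bonds gone at that point? The two breaking bonds have made 68% of their change in bond order at the transition state, on average: by that measure (under 40% early, over 60% late) it is late; where it lies on the way, in per cent of the stretch, is another measure.

How high is the barrier? The calculation finds a barrier in electronic energy above the minimum at the reactant end of the path at B3LYP-D3(BJ)/def2-SVP in the gas phase that comes to 41.7 kcal/mol, and beside it stands a barrier in electronic energy above the minimum at the reactant end of the path at ωB97M-V/def2-TZVP//B3LYP-D3(BJ)/def2-SVP in the gas phase that comes to 50.3 kcal/mol. The path runs in one stage.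

What lengths do C7-N6 and N2-N9 reach beyond the transition state? At 97% of the stretch of the path in which the bonds change the electronic energy at B3LYP-D3(BJ)/def2-SVP in the gas phase is 29.0 kcal/mol above the minimum at the reactant end of the path, with C7-N6 at 2.40 Å (bond order 0.08), N2-N9 at 2.53 Å (0.08). At 97% of that stretch the path is not yet at its end: the energy there lies 8.3 kcal/mol above the minimum at the product end of the path. The step as drawn has a 20.7 kcal/mol reaction energy in electronic energy between the minima at the two ends of the path at B3LYP-D3(BJ)/def2-SVP in the gas phase.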